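The bonds to be made and broken are read from the reaction as drawn: `CC(C)/[CH:6]=[S+:7]/[O-:3].CC(=O)OCC[C:5]#[CH:8]>>CC(=O)OCC[C:5]1=[CH:8][C@H:6](C(C)C)[S:7][O:3]1`. The step drawn here, read from left to right, is a 1,3-dipolar cycloaddition of a sulfine (a thiocarbonyl oxide) to an alkyne. Two bonds form, C6-C8 and O3-C5, and no bond is drawn as breaking. The sulfine is a three-atom chain: O3 is singly bonded to S7, and S7 is doubly bonded to C6. Its formal charges are positive at S7 and negative at O3. C6 carries one hydrogen and an isopropyl group, and the drawing places that isopropyl group trans to O3 across the C6-S7 double bond. The alkyne is terminal: C8 carries one hydrogen, and C5 carries a chain of two methylene groups that ends in the oxygen of an acetate ester group. This ester group is drawn unchanged on both sides of the reaction. The ends of the three-atom chain meet the alkyne carbons in one sense as drawn: C6 bonds to the hydrogen-bearing C8, and O3 bonds to the substituted C5. C6-S7 drops to a single bond. The C5-C8 triple bond drops to a double bond. S7-O3 is drawn as a single bond in the sulfine and in the product alike. The product holds a new five-membered ring of C5, C8, C6, S7 and O3, and both formal charges are gone. C6 is now a stereocentre bearing hydrogen, the isopropyl group, C8 and S7, drawn as one enantiomer. Geometries from B3LYP-D3(BJ)/def2-SVP; on them electronic energies in the gas phase, barriers from the separated molecules. 19.9 kcal/mol at M06-2X/def2-TZVP, 19.9 kcal/mol at ωB97M-V/def2-TZVP: this step's barrier moves by 0.0 kcal/mol between the two. In its class, 511 steps computed alike, the same change comes to -0.5 kcal/mol in the median and to between -1.1 kcal/mol and +0.2 kcal/mol in eight of ten: this step lies inside that span. Between M06-2X/def2-TZVP and ωB97M-V/def2-TZVP the class's median move is small, -0.5 kcal/mol: on a next step of this class computed alike it is the allowance that counts: 0.7 kcal/mol around the barrier at M06-2X/def2-TZVP with the median added, as in eight of ten or more of these steps. On this step itself 19.9 kcal/mol with the median added gives 19.4 kcal/mol, 0.5 kcal/mol from the 19.9 kcal/mol at ωB97M-V/def2-TZVP: within that allowance.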